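`COC[C:4](=[CH2:6])[N-:1][N+:3]#[C:2]c1ccccc1>>COC[C:4]1=[N:1][N:3]=[C:2](c2ccccc2)[CH2:6]1`

`FC(F)[C:4](=[CH2:6])[N-:1][N+:3]#[C:2]c1ccccc1>>FC(F)[C:4]1=[N:1][N:3]=[C:2](c2ccccc2)[CH2:6]1`

One class holds both reactions shown: taken from left to right as drawn, either one is a 1,5-electrocyclisation of an N-vinyl nitrile imine.

Notes to self. Same in both reactions: a phenyl ring on C2 and an open chain running C2, N3, N1, C4, C6. Left-hand side, both members: one open-chain molecule. C2 is triply bonded to N3, N3 carries a formal plus charge, N1 beside it carries a formal minus charge, and C4 is doubly bonded to the terminal methylene carbon C6. Right-hand side, both members: one uncharged molecule with a five-membered ring that holds two neighbouring nitrogens.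

New on the right: C2-C6, which joins the two ends of the chain and closes the ring. N1-C4 rises to a double bond. Gone from the left: the triple bond C2-N3, which is a double bond on the right, and the double bond C4-C6, which drops to a single bond. Both formal charges are gone too.

The one group that differs is on C4: methoxymethyl in the methoxymethyl member, difluoromethyl in the difluoromethyl member. On the left, its carbon is the chain carbon doubly bonded to C6; on the right, it is the ring carbon doubly bonded to N1. The group stands directly on an atom whose bonds change.

Neither the kind of energy nor the level changes: each number is an electronic reaction energy at B3LYP-D3(BJ)/def2-SVP; one definition serves both members: right-hand side less left-hand side, taken between the reactant and the product, each at its lowest located minimum; the structures of reactants and products were optimised once, in the gas phase, and both media use them; reaction energies are ranked with their signs, the more negative being the lower, and not ranked at 1.0 kcal/mol or less apart.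

The methoxymethyl member's reaction energy in the gas phase amounts to -38.2 kcal/mol, the difluoromethyl member's to -38.7 kcal/mol; with a difference of 0.5 kcal/mol no lower member is named.

Taken in a conductor-like polarizable continuum model of acetonitrile, the reaction energy is -42.8 kcal/mol in the methoxymethyl member's case and -41.7 kcal/mol in the difluoromethyl member's; the two differ by 1.1 kcal/mol, with the methoxymethyl member the lower.

On paper, the difluoromethyl member's reaction forwards and the methoxymethyl member's backwards add up to an exchange, whose energy is the difluoromethyl member's reaction energy less the methoxymethyl member's.

The shifts from the gas phase to the conductor-like model of acetonitrile are -4.6 kcal/mol (the methoxymethyl member) and -3.0 kcal/mol (the difluoromethyl member); the difference reads -0.5 kcal/mol in the gas phase and +1.1 kcal/mol in the conductor-like model of acetonitrile and so changes by 1.6 kcal/mol.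

In this class, where 86 pairs of 59 reactions are counted, one reaction energy shifts by 3.5 kcal/mol and a pair's difference by 0.5 kcal/mol (median sizes); in eight pairs out of ten the difference changes by 1.0 kcal/mol at most; 54 pairs can be ranked in the gas phase, and in the conductor-like model of acetonitrile the ranking is unchanged in 44, reversed in none and lost, as too close, in 10; this pair was itself counted.

In the case of one more pair from this class, no correction is applied: the difference in the gas phase is taken over in the conductor-like model of acetonitrile, and eight times out of ten that misses by 1.0 kcal/mol or less; of the 54 ranked pairs the ranking survives in 44; one reaction energy alone shifts by 3.5 kcal/mol in the median, at least double the 0.5 kcal/mol of a difference; the accuracy of the continuum model is not what these counts test.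

This pair's own difference changes by 1.6 kcal/mol between the two settings, outside the rule's 1.0 kcal/mol; the call is too close in the gas phase; in the conductor-like model of acetonitrile the lower reaction energy belongs to the methoxymethyl member.

How often such an estimate holds was counted on some computed cases of the class; for further cases it may hold less often.

With the geometries unchanged, a better level, ωB97M-V/def2-TZVP, gives gas-phase reaction energies of -51.0 kcal/mol for the methoxymethyl member and -50.5 kcal/mol for the difluoromethyl member.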